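We begin at the board with the whole molecule. `CC[NH:3][C:5](=O)[N:1]1[CH2:4][CH2:8][C:10]([S:2](=O)(=O)c2ccc(OCc3cc(C)nc4ccccc34)cc2)([C:7](=O)NO)[CH2:6][CH2:9]1` We walk it from the far end. A quinoline carrying a methyl group hangs from a methylene and an ether oxygen, and that oxygen sits on a benzene ring whose opposite position holds the sulfonyl sulfur S2. S2 is bonded to C10, a ring carbon that also carries C7, the carbonyl carbon of a hydroxamic acid. From C10 the ring runs through C8 and C4 to N1, and through C6 and C9 back to the same nitrogen. N1 carries C5, the urea carbonyl, and C5 leads on to N3 and its ethyl group. The atoms that move are C4-C8-C10-C6-C9-N1, and everything we have just walked past hangs from them. The step is a piperidine ring moving out of its chair. In the chair, C7 on C10 is axial and S2 on C10 is equatorial. The origin of both energies and geometries is OrbMol v2, which is a neural network potential.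

The forecaster began at N1, reasoning that the urea carbonyl C5 held that nitrogen nearly planar, which flattened that end of the ring and spared it some of the eclipsing a tetrahedral atom suffers on the way out of the chair. The forecaster also judged that the partial double bond N1-C5 stayed intact, that the ethylamino arm simply followed, and that the strain between the urea group and the methylenes C4 and C9 changed only modestly. The other end looked worse, for the torsions about C8-C10 and C10-C6 had to pass through near-eclipsed arrangements with large groups on the quaternary C10, and this seemed to raise the transition region. Partly offsetting that, the forecaster reasoned, the axial C7 started out pressed against the axial hydrogens on C4 and C9 and found relief as the ring twisted. The hydrogen bond from the hydroxamic acid to a sulfonyl oxygen seemed likely to persist, and the quinoline ether tail was left as a spectator. Weighing these effects as roughly cancelling, the forecaster placed the barrier slightly below that of the same ring without substituents.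

Now we turn to the calculation. The potential imitates ωB97M-V with def2-TZVPD. From the chair the ring goes over to a twist-boat. The ring's puckering amplitude reads 0.59 Å in the transition state, against 0.55 Å in the chair and 0.75 Å in the twist-boat. We keep an eye on the urea end of the ring. At the transition state the angle sum at N1 comes to 360°; it is about 360° in the chair and about 360° in the twist-boat. At the transition state the tilt about C5-N1, counted from flat, comes to about 5°. Now we come to the energies. Energies are gas-phase electronic energy, counted from the starting minimum. The climb out of the chair carries a barrier of 5.8 kcal/mol. One initial conformer underlies the barrier. We hold the forecast against that number. The forecast of 10.0 kcal/mol for the barrier lay 4.2 kcal/mol too high. We compare the ends of the step. End minus start is -0.7 kcal/mol, too little to call one the lower. The step ends before the inverted chair, which was not calculated. A chair with an axial group need not be the lower of the ring's two chairs.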